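Look at what is drawn and start there. Here is the alkene, `CC(C)(C)OC(=O)[C:4](C)=[CH2:6]`: C4 carries a methyl group and the tert-butyl ester group, while C6 is a bare methylene end. Its partner is `[N-:8]=[N+:2]=[O:5]`, a chain of three atoms with N8 at one terminus, O5 at the other and N2 in the middle. What can these two do? Each terminus of the chain can bond to one carbon of the double bond, and you can pair them in two ways. On the path called substituted carbon at oxygen, O5-C4 forms and N8-C6 forms, as in `[N-:8]=[N+:2]=[O:5].CC(C)(C)OC(=O)[C:4](C)=[CH2:6]>>CC(C)(C)OC(=O)[C@:4]1(C)[O:5][N:2]=[N:8][CH2:6]1`. On the path called substituted carbon at nitrogen, O5-C6 forms and N8-C4 forms, as in `[N-:8]=[N+:2]=[O:5].CC(C)(C)OC(=O)[C:4](C)=[CH2:6]>>CC(C)(C)OC(=O)[C@@:4]1(C)[N:8]=[N:2][O:5][CH2:6]1`. Two bonds form on each path, and each drawn product is a ring of five atoms. In both drawings C4-C6 drops to a single bond, and O5-N2 drops to a single bond too. So the fork comes down to one question: which terminus goes to which carbon?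

What would you guess from the drawings alone? The forecaster reasoned that N8 was the nucleophilic end of the chain, probably a mistake, since in nitrous oxide the nucleophilic end is usually taken to be the oxygen. It thought that the ester group made the alkene electron-poor. The forecaster expected that the empty orbital of the alkene would be concentrated on C6 and not on C4. N8 should then prefer to bond to C6, and O5 would be left to close onto C4. The forecaster thought that the compact oxygen terminus would suit C4 with its two substituents. The forecaster argued that the other pairing would be a mismatch at both ends. The forecaster expected that the substituted carbon at oxygen path would have the lower barrier.

Unless the sentence names something else, read every energy as electronic energy at ωB97M-V/def2-TZVP on geometries from B3LYP-D3(BJ)/def2-SVP in the gas phase and every barrier as measured from the separated molecules. The blind forecast that the substituted carbon at oxygen path would have the lower barrier does not hold: the barrier in electronic energy above the separated molecules at ωB97M-V/def2-TZVP//B3LYP-D3(BJ)/def2-SVP in the gas phase on the substituted carbon at oxygen path, 27.7 kcal/mol, and that on the substituted carbon at nitrogen path, 28.1 kcal/mol, are about the same.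

Now walk along each path to its transition state. You need one convention for that: the charges are IAO charges and the bond orders are of Wiberg's kind, in the IAO basis, at B3LYP-D3(BJ)/def2-SVP. At the transition state of each path the reacting atoms form a ring of five atoms, and the carbonyl group on C4 is s-cis. How far have the new bonds come? O5-C4 has covered 31% of the way to its product bond order at the transition state of the substituted carbon at oxygen path, and N8-C6 has covered 49% of the way to its product bond order. Put as a plain statement of the two bonds, at the transition state of the substituted carbon at oxygen path, O5-C4 is less advanced than N8-C6. And on the other path? O5-C6 has covered 43% of the way to its product bond order at the transition state of the substituted carbon at nitrogen path, and N8-C4 has covered 42% of the way to its product bond order. Where do these saddle points stand between the two ends? The transition state is central in both paths.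

Now back to the two barriers. The barrier in electronic energy above the separated molecules at ωB97M-V/def2-TZVP//B3LYP-D3(BJ)/def2-SVP in the gas phase of the substituted carbon at nitrogen path and that of the substituted carbon at oxygen path lie 0.4 kcal/mol apart, which counts as about the same. The substituted carbon at oxygen path and the substituted carbon at nitrogen path lie too close to name a winner.

What can you still tell apart at the two transition states? Take the charges, beginning with the oxygen terminus: the charge on O5 at the transition state of the substituted carbon at oxygen path, -0.30 e, is more negative than that at the transition state of the substituted carbon at nitrogen path, -0.26 e. Turn to the nitrogen terminus: the charge on N8 at the transition state of the substituted carbon at oxygen path, -0.15 e, and that at the transition state of the substituted carbon at nitrogen path, -0.16 e, are about the same. The two carbons of the alkene carry a charge of 0.03 e on C4 at the transition state of the substituted carbon at oxygen path and a charge of -0.25 e on C6. On the other path they carry a charge of -0.03 e on C4 at the transition state of the substituted carbon at nitrogen path and a charge of -0.18 e on C6.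

Where do the two paths end? The reaction energy in electronic energy between the separate, relaxed molecules of the two sides at ωB97M-V/def2-TZVP//B3LYP-D3(BJ)/def2-SVP in the gas phase on the substituted carbon at nitrogen path, -8.9 kcal/mol, is higher than that on the substituted carbon at oxygen path, -10.5 kcal/mol. You can also set the two barriers side by side with the method of the geometries: the barrier in electronic energy above the separated molecules at B3LYP-D3(BJ)/def2-SVP in the gas phase on the substituted carbon at oxygen path, 22.0 kcal/mol, is lower than that on the substituted carbon at nitrogen path, 23.4 kcal/mol.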